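The step as drawn is `CO[C@@:5]12[CH:7]=[CH:4][C@@H:1]([O:2][C:3]1=O)[C:10](OC)=[C:11]2C>>CO[c:5]1[cH:7][cH:4][cH:1][c:10](OC)[c:11]1C.O=[C:3]=[O:2]`. Of the four atoms that lose a bond, C5 carries a methoxy group and no hydrogen, C1 carries a hydrogen, C3 is a carbonyl carbon, and O2 is the ring oxygen that joins C3 to C1.

As drawn, from left to right, this step is a retro-Diels-Alder loss of carbon dioxide from the bicyclic adduct of a 2-pyrone and an alkyne.

In the reactant `CO[C:10]1=[C:11](C)[C@:5]2(OC)[CH:7]=[CH:4][C@H:1]1[O:2][C:3]2=O`, C5 and C1 are the two bridgeheads, and three bridges of two atoms each span them. One bridge is C7 and C4, joined by a double bond. Another is C11 and C10, joined by a second double bond. The third is C3 and O2, the carbonyl carbon and the ring oxygen of a cyclic ester. Each pair of bridges closes a six-membered ring, so the reactant holds three such rings: the carbocycle and two rings that contain both C3 and O2. Both bridgeheads are drawn as stereocentres, and the product has none.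

Further groups sit next to the reacting atoms. C10, bonded to C1, carries a second methoxy group. C11, bonded to C5, carries a methyl group. C7 and C4 each carry a hydrogen, and C3 bears its doubly bonded oxygen.

Two bonds break in this step, C5-C3 and C1-O2, and no bond forms between atoms that were apart. C5-C3 joins the bridgehead bearing the methoxy group to the carbonyl carbon, and C1-O2 joins the bridgehead bearing the hydrogen to the ring oxygen. These two bonds are the ends of one bridge, so C3 and O2 leave as one unit. O2-C3 rises to a double bond, and the departing fragment is carbon dioxide, `O=C=O`.

What stays behind is the six-membered carbon ring of C5, C7, C4, C1, C10 and C11, drawn as the benzene ring of `CO[c:5]1[cH:7][cH:4][cH:1][c:10](OC)[c:11]1C`. In that product, C5 and C10 carry the methoxy groups, C11 between them keeps its methyl group, and C7, C4 and C1 each hold a hydrogen.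

At B3LYP-D3(BJ)/def2-SVP in the gas phase: electronic energies, counted from the minimum at the reactant end of the path; a bond's progress is the share made of its change in Wiberg bond order between the path's two ends.

The barrier comes to 12.3 kcal/mol, the reaction energy to -60.6 kcal/mol.

The saddle point in numbers: C5-C3 1.76 Å (bond order 0.63) and C1-O2 1.86 Å (bond order 0.49).

36%: so far, on the mean, the two breaking bonds have come at the saddle point; over 372 steps of the class, computed alike, the median is 39%, and the middle eight tenths run from 36% to 41%: this step lies at the lower edge of that span, within a point of its end.

Halved at the median of their reaction energies, -53.4 kcal/mol, these steps show a median of 39% at the saddle points of the more downhill half and of 39% in the other half: within a point of each other: in this class the two halves do not part; this step is of the more downhill half.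

Three classes computed alike, in the order of their median reaction energies, each with that median and with the median of how far the bonds have come at its saddle points: this step's class, 372 steps: -53.4 kcal/mol, 39%; a 1,3-dipolar cycloaddition of a sulfine (a thiocarbonyl oxide) to an alkene, 511 steps: -32.1 kcal/mol, 37%; a 1,5-shift of an acyl group from oxygen to nitrogen, 35 steps: -6.4 kcal/mol, 37%.

In 0 of every 100 steps of this step's class the bond that stands in C5-C3's place is further along at the saddle point than the one in C1-O2's, in 83 the other way round; in 17 the two are level or no call can be made; in this step C1-O2 is the further along.

Eight of ten or more of the steps of this step's class keep within 3 points of its median; allow for as much on a next step of the class. At the more reliable ωB97M-V/def2-TZVP the median reaction energy for the 1,3-dipolar cycloaddition of a sulfine to an alkene would be about -28 kcal/mol in place of -32.1 kcal/mol.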